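`C[C@H:9]1[CH2:3][C@@:11]1(N)[CH:10]=O>>C[C@H:9]([CH:10]=O)[C:11](N)=[CH2:3]` is the first reaction and `O[C@H]1C[N:1]2[C@H]1[CH2:2]2>>O[C@H]1C[NH+:1]2[C@H]1[CH-:2]2` is the second reaction. How close do the barriers of a formyl shift that opens a cyclopropane and of a hydrogen shift from carbon to nitrogen in a bicyclic amine lie to each other, in electronic energy at one end of the series and in free energy at the other?

Notes to self on the first reaction, starting from `C[C@H:9]1[CH2:3][C@@:11]1(N)[CH:10]=O`. The molecule is a cyclopropane: C9, C3 and C11 make up the three-membered ring. C9 carries a methyl group and one hydrogen. C3 is a plain methylene. C11 has no hydrogen; it carries an amino group and the formyl group, whose carbon is C10. One ring carbon holds both heteroatom groups.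

What changes here is all between carbon atoms. C9-C10 forms and C11-C10 breaks: the formyl group moves from C11 to the neighbouring ring carbon C9. C9-C3 breaks, which opens the cyclopropane, and C11-C3 rises to a double bond. The reacting atoms C9, C10, C11 and C3 form a ring of four at the saddle point. The product `C[C@H:9]([CH:10]=O)[C:11](N)=[CH2:3]` is an open chain. C9 now holds the methyl group, its hydrogen, the formyl carbon C10 and C11. C11 keeps the amino group and is doubly bonded to C3, which has become a terminal methylene. New at the end: a carbon-carbon double bond with an amino group on it, and a formyl group on a carbon that bears a hydrogen. Gone: the three-membered ring. Every hydrogen sits on the same atom at both ends. Counting bonds to hydrogen in the reactant: three in the methyl group, one on C9, two on C3, two in the amino group, one on C10, nine altogether.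

Now the second reaction, starting from `O[C@H]1C[N:1]2[C@H]1[CH2:2]2`. It is a bicyclic amine made of two fused rings, which share the bond between N1 and an unlabelled bridgehead carbon. The three-membered ring is N1, the bridgehead carbon and C2. The four-membered ring is N1, the bridgehead carbon, a carbon that bears a hydroxyl group, and a methylene. N1 has three bonds to carbon and no hydrogen. C2 is a methylene, and H2 is one of its two hydrogens. Counting bonds to hydrogen again: one in the hydroxyl group, one on the carbon next to it, two on the ring methylene, one on the bridgehead, two on C2, seven altogether.

C2-H2 breaks and N1-H2 forms: the hydrogen moves from C2 to N1, the atom directly bonded to it. In `O[C@H]1C[NH+:1]2[C@H]1[CH-:2]2` both rings are still there. N1 now has four bonds and a positive formal charge; C2 keeps one hydrogen and has a negative formal charge. New at the end is the pair of formal charges on two bonded atoms, plus a bond from nitrogen to hydrogen.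

Side by side. Both starting molecules hold a three-membered ring, one nitrogen and one oxygen, and in both a group migrates between two atoms that are bonded to each other. The first reaction reshuffles the carbon skeleton, opens its ring and ends free of formal charges. The second reaction leaves the skeleton and both rings alone, moves one hydrogen and ends with two formal charges. Read off the lists of changing bonds, one or more of the bonds that form or break in the second reaction end at a hydrogen atom, in the first reaction none does; both start from one molecule and end as one.

All barriers here stand at ωB97M-V/def2-TZVP on geometries from B3LYP-D3(BJ)/def2-SVP in the gas phase; each barrier is counted from the minimum at the reactant end of the path. A frequency calculation at B3LYP-D3(BJ)/def2-SVP gives the zero-point and thermal terms; the temperature is 298.15 K. The barrier of the first reaction, kind by kind, in kcal/mol: 65.0 (electronic energy), 62.2 (with zero-point energy), 62.0 (enthalpy), 62.7 (free energy, harmonic, 1 atm), 62.6 (free energy, low modes after Grimme, 1 M). The second reaction's barrier in kcal/mol: electronic energy 65.1; with zero-point energy 61.6; enthalpy 61.6; free energy (harmonic, 1 atm) 61.6; free energy (low modes after Grimme, 1 M) 61.6. A move of the standard state from 1 atm to 1 M changes neither free-energy barrier: one species goes in and one saddle point comes out in each reaction. What is left of the last step once the standard state is set aside, -0.1 in the first reaction and 0.0 kcal/mol in the second, is the low modes' treatment after Grimme.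

On the formyl shift set beside the hydrogen shift, the two barriers lie within 1.0 kcal/mol of each other at both ends of the series, in electronic energy and in free energy (low modes after Grimme, 1 M). Adding zero-point energy moves the second reaction's barrier by -3.5 and the first reaction's by -2.8 kcal/mol: the second reaction's step is the lower by 0.7 kcal/mol. Held against the bonds to hydrogen counted off the drawings, the first reaction has nine modes above 2,500 cm-1 in the reactant and nine at the saddle point; the second has seven and six; in both the first count equals the number of bonds to hydrogen atoms. Sorted the same way, of the two zero-point steps the modes above 2,500 cm-1 give -0.3 in the first reaction and -4.7 kcal/mol in the second, 4.4 kcal/mol apart, the lower in the second reaction; all other modes together give -2.5 in the first and +1.2 kcal/mol in the second. As in 79 of 100 pairs of this kind, the reaction with a hydrogen among the atoms whose bonds form or break has the lower zero-point step. In the second reaction the bond to hydrogen that is being broken has lost its stiff stretch at the saddle point: that motion has become the way over the barrier; half a quantum of a stretch near 3,000 cm-1, some 4 kcal/mol, is no longer there to be paid. For the formyl shift with its ring of four reacting atoms, -2.8 kcal/mol is the first reaction's zero-point step; the 2,894 reactions from one molecule with no hydrogen among the atoms whose bonds form or break, whose changing bonds close a ring of four, have a median of -1.9, with the first tenth at -3.3 and the last at -0.8 kcal/mol: it lies between the two tenths. Among hydrogen shifts like the one onto the ring nitrogen, -3.5 kcal/mol is the second reaction's zero-point step; the 624 reactions from one molecule, where a hydrogen goes from carbon to nitrogen, have a median of -3.9, with the first tenth at -4.9 and the last at -3.1 kcal/mol: it lies between the two tenths.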